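How does the step `[CH3:3][OH:9].c1cc(C[CH:8]=[O:4])co1>>[CH2:3]=[O:9].c1cc(C[CH2:8][OH:4])co1` run along its path, and how high is its barrier?

On the left, C3 carries H3 and the hydroxyl oxygen O9, and O9 carries H9. On the other partner, C8 is an aldehyde carbon doubly bonded to O4, and a methylene links C8 to a furan ring. That methylene stands between C8 and the ring, so the ring is not attached to the reacting carbon. H3 must pass from C3 to C8 and H9 from O9 to O4: H3-C3 and O9-H9 break, while H3-C8 and H9-O4 form. C3-O9 rises to a double bond and C8-O4 drops to a single bond. The step drawn here, read from left to right, is an uncatalysed transfer of two hydrogens from an alcohol to a carbonyl group.

The forecaster argued that the barrier should be set by a hydride leaving a saturated carbon with no metal or acid to polarize the carbonyl group. It reasoned that the furan ring would offer no conjugation across the methylene, and that the aldehyde should behave as an ordinary aliphatic one. The forecaster thought the step would lie close to thermoneutral, so the transition state should sit near the middle of the path. Proton motion between two oxygens should be cheap, so H9-O4 was expected to change before O9-H9. The forecaster concluded that one stage and one transition state should carry the whole event.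

For the energies that come, unless something else is named, barriers are counted from the complex of the two partners and given in electronic energy, in the gas phase, at B3LYP-D3(BJ)/def2-SVP. For the bonds, charges are IAO charges and bond orders are Wiberg bond orders in the IAO basis. Take H3 and H9 as the atoms to watch on the climb. 24% into the stretch of the path in which the bonds change, the electronic energy at B3LYP-D3(BJ)/def2-SVP in the gas phase stands at 19.3 kcal/mol above the complex of the two partners; H3-C8 is 1.69 Å long (bond order 0.11), H9-O4 is 1.48 Å long (0.16), H3-C3 is 1.12 Å long (0.83), O9-H9 is 0.99 Å long (0.71).

Where does the transition state lie? 47% of the stretch of the path in which the bonds change lies before the transition state. The blind forecast that the transition state would be central holds: the four forming and breaking bonds have made 51% of their change in bond order at the transition state, on average: by that measure (under 40% early, over 60% late) it is central; where it lies on the way, in per cent of the stretch, is another measure.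

How far along is each of the four bonds at the transition state? At the transition state, H3-C8, H9-O4, H3-C3 and O9-H9 are about equally far along. Now the sequence. The blind forecast that H9-O4 would change before O9-H9 along the path stays open: the calculation does not settle it. As for the shape of the path, the forecast that the path would run in one stage holds: the path runs in one stage.

For the height of the saddle point, the calculation gives a barrier of 37.2 kcal/mol at ωB97M-V/def2-TZVP//B3LYP-D3(BJ)/def2-SVP in the gas phase, in electronic energy, above the complex of the two partners. Beside it stands a barrier of 32.8 kcal/mol at B3LYP-D3(BJ)/def2-SVP in the gas phase, in electronic energy, above the complex of the two partners. The blind forecast of 45.0 kcal/mol for the barrier in electronic energy above the complex of the two partners at B3LYP-D3(BJ)/def2-SVP in the gas phase was 12.2 kcal/mol too high.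

Beyond the transition state, look again at H3 and H9. 97% into the stretch of the path in which the bonds change, the electronic energy at B3LYP-D3(BJ)/def2-SVP in the gas phase stands at 15.9 kcal/mol above the complex of the two partners; H3-C8 is 1.12 Å long (bond order 0.88), H9-O4 is 0.98 Å long (0.78), H3-C3 is 1.91 Å long (0.06), O9-H9 is 1.69 Å long (0.09). At 97% of that stretch the path is not yet at its end: the energy there lies 7.3 kcal/mol above the minimum at the product end of the path. The step has an 8.6 kcal/mol reaction energy at B3LYP-D3(BJ)/def2-SVP in the gas phase, in electronic energy, between the minima at the two ends of the path. At this level and between these minima, the step is more uphill than the forecaster's guess of close to thermoneutral.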